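`C[CH:1](N)[NH:3][CH:7]=[O:2]`

A: Two bonds carry the change: C1-O2 forms and C1-N3 breaks. In `C[CH:1](N)[NH:3][CH:7]=[O:2]` the carbon C1 hangs on the formamide nitrogen N3; in `[H]/[N:3]=[CH:7]/[O:2][CH:1](C)N` it hangs on the oxygen O2.
B: So C1 walks from one end of the N3, C7, O2 unit to the other end. What happens to the two bonds in between?
A: As drawn, N3-C7 rises to a double bond and C7-O2 drops to a single bond. N3 keeps its hydrogen, and C1 keeps its methyl group and its amino group.
B: And the shape at the top of the path?
A: At the saddle point the reacting atoms C1, N3, C7 and O2 form a ring of four atoms.
B: Then the question is how high such a passage lies. Which convention do the energies use?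
A: For what comes now, the level is B3LYP-D3(BJ)/def2-SVP in the gas phase and the energies are given in electronic energy, unless something else is named; a barrier is counted from the minimum at the reactant end of the path.
B: Good. How high is the saddle point at the geometry's own level, and where does the product end lie?
A: The calculation gives a barrier of 48.7 kcal/mol in electronic energy above the minimum at the reactant end of the path at B3LYP-D3(BJ)/def2-SVP in the gas phase. For the product side it gives a reaction energy of 12.8 kcal/mol in electronic energy between the minima at the two ends of the path at B3LYP-D3(BJ)/def2-SVP in the gas phase.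
B: The other levels are single points on those optimised structures. How far does the number move among them?
A: On the geometries optimised at B3LYP-D3(BJ)/def2-SVP, the saddle point's and those of the minima on both sides, the barrier in electronic energy above the minimum at the reactant end of the path in the gas phase comes to 48.7 kcal/mol at B3LYP-D3(BJ)/def2-SVP, 48.5 kcal/mol at B3LYP/def2-SVP, 50.1 kcal/mol at M06-2X/def2-TZVP and 48.5 kcal/mol at ωB97M-V/def2-TZVP.
B: Take them one by one, starting with the closest relative in name.
A: There, going from B3LYP-D3(BJ)/def2-SVP to B3LYP/def2-SVP//B3LYP-D3(BJ)/def2-SVP, in electronic energy in the gas phase, moves the barrier, counted from the minimum at the reactant end of the path, by 0.2 kcal/mol, which counts as about the same. The reaction energy comes out as a reaction energy of 12.1 kcal/mol in electronic energy between the minima at the two ends of the path at B3LYP/def2-SVP//B3LYP-D3(BJ)/def2-SVP in the gas phase.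
B: Next the first of the two levels with the other basis set.
A: Here, going from B3LYP-D3(BJ)/def2-SVP to M06-2X/def2-TZVP//B3LYP-D3(BJ)/def2-SVP, in electronic energy in the gas phase, raises the barrier, counted from the minimum at the reactant end of the path, by 1.4 kcal/mol. The calculation also gives a reaction energy of 9.9 kcal/mol in electronic energy between the minima at the two ends of the path at M06-2X/def2-TZVP//B3LYP-D3(BJ)/def2-SVP in the gas phase.
B: And the remaining one?
A: The calculation gives a reaction energy of 10.5 kcal/mol in electronic energy between the minima at the two ends of the path at ωB97M-V/def2-TZVP//B3LYP-D3(BJ)/def2-SVP in the gas phase. As for the barrier, going from B3LYP-D3(BJ)/def2-SVP to ωB97M-V/def2-TZVP//B3LYP-D3(BJ)/def2-SVP, in electronic energy in the gas phase, moves the barrier, counted from the minimum at the reactant end of the path, by 0.2 kcal/mol, which counts as about the same.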